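Let us start with what the forecaster had on the desk: the structures, the list of bonds that change, the level, the medium and the question. It had no number from the calculation. So what can you read off the drawing? Here is the step: `COC(=O)[C@@]1(NC(C)=O)C[C@H:9]2[CH:6]=[CH:5][C@@H:7]1[C:8](=O)[O:3]2>>O=[C:8]=[O:3].COC(=O)[C@@]1(NC(C)=O)C[CH:9]=[CH:6][CH:5]=[CH:7]1`. The step drawn here, read from left to right, is a retro-Diels-Alder loss of carbon dioxide from the bicyclic adduct of a 2-pyrone and an alkene.

Look at the reactant first. A six-membered carbon ring holds the C5-C6 double bond between C7 and C9. A quaternary carbon bonded to C7 carries the ester group and the acetamido group. A bridge of two atoms, C8 and O3, spans C7 and C9, and C8 also bears a carbonyl oxygen. Two bonds break, C7-C8 and C9-O3, and C8 leaves with its two oxygens as carbon dioxide. O3-C8 rises to a double bond. In the ring, C5-C6 drops to a single bond, while C7-C5 and C6-C9 rise to double bonds. You are left with a six-membered ring that has two double bonds.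

What would somebody make of this with no computer at hand? The forecaster reasoned that C9-O3, a carbon-oxygen bond, should be weaker than the carbon-carbon bond C7-C8. It expected C9-O3 to be stretched further at the transition state, and it guessed a length for each of the two bonds. The forecaster reasoned that forming a very stable carbon dioxide molecule should drive the step. Stretching two bonds should keep the transition state from lying close to the reactant, so the forecaster judged it central. The forecaster reasoned that moderate heating should be enough for this loss of carbon dioxide, and it inferred a barrier from that.

Now to the calculation. Where do the two breaking bonds start? The reactant has C7-C8 at 1.53 Å at the reactant end of the path and C9-O3 at 1.46 Å. And at the top of the path? There the optimised structure has C7-C8 at 1.77 Å at the transition state. The forecast of 2.10 Å for C7-C8 is 0.33 Å longer than the calculated value. On the second bond, the same structure has C9-O3 at 2.24 Å. The forecast of 2.25 Å for C9-O3 is 0.01 Å longer than the calculated value and counts as a hit.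

Lengths tell you only part of the story, so turn to the electrons. The charges are IAO charges and the bond orders are of Wiberg's kind, in the IAO basis, at B3LYP-D3(BJ)/def2-SVP. The bond order of C7-C8 at the transition state, 0.61, is larger than that of C9-O3, 0.24. Look next at the bonds of the ring and of the departing fragment, with a bond order of 1.24 for C7-C5 at the transition state, a bond order of 1.41 for C6-C9 and a bond order of 1.54 for O3-C8. Beside them stands a bond order of 1.48 for C5-C6. What do the two ends of the carbon-oxygen bond carry? O3 has -0.33 e on O3 at the reactant end of the path and -0.44 e on O3 at the transition state. At the carbon end, C9 has 0.08 e on C9 at the reactant end of the path and 0.07 e on C9 at the transition state.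

What shape has the path? The path runs in one stage, and along the path C9-O3 changes before C7-C8. The two breaking bonds show a synchronicity of 0.64 at the transition state. How far has each one come? C7-C8 stands at 35% of its change in bond order at the transition state, and C9-O3 stands at 73% of its change in bond order. The two breaking bonds have made 54% of their change in bond order on average. The blind forecast that the transition state would be central holds: the transition state is central.

That leaves the energies. What follows is electronic energy at ωB97M-V/def2-TZVP on geometries from B3LYP-D3(BJ)/def2-SVP in the gas phase wherever nothing else is named, with each barrier counted from the reactant at its lowest located minimum. Between the two sides of the drawing, the calculation sets a -1.1 kcal/mol reaction energy in electronic energy between the separate, relaxed molecules of the two sides at ωB97M-V/def2-TZVP//B3LYP-D3(BJ)/def2-SVP in the gas phase. And how high is the climb? The barrier in electronic energy above the reactant at its lowest located minimum in the gas phase, always with the saddle point and the minima on both sides as optimised at B3LYP-D3(BJ)/def2-SVP, comes to 28.5 kcal/mol at B3LYP-D3(BJ)/def2-SVP, 27.8 kcal/mol at B3LYP-D3(BJ)/6-31G(d), 33.7 kcal/mol at PBE0-D3(BJ)/def2-SVP, 35.7 kcal/mol at ωB97X-D/def2-SVP and 35.6 kcal/mol at ωB97M-V/def2-TZVP. The blind forecast of 29.0 kcal/mol for the barrier in electronic energy above the reactant at its lowest located minimum at ωB97M-V/def2-TZVP//B3LYP-D3(BJ)/def2-SVP in the gas phase lies 6.6 kcal/mol under the calculated value.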